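In `[CH2:8]=[N+:2]=[N-:9].CC[C:5](C)=[S:4]>>CC[C@@:5]1(C)[N:9]=[N:2][CH2:8][S:4]1` the bonds to be made are C8-S4 and N9-C5, and the two to be cut back to single bonds are C8-N2 and S4-C5. As drawn, from left to right, this step is a 1,3-dipolar cycloaddition of a diazo compound to a thiocarbonyl group. The diazo compound is `[CH2:8]=[N+:2]=[N-:9]`, diazomethane. Its methylene end, C8, carries two hydrogens and is double-bonded to the central nitrogen N2, which bears a formal plus charge. N2 is double-bonded in turn to the terminal nitrogen N9, which bears a formal minus charge. The thiocarbonyl partner is `CC[C:5](C)=[S:4]`. Its carbon C5 carries a methyl group and an ethyl group and is double-bonded to the sulfur S4, and C5 has no hydrogen on it. The drawing pairs the atoms this way: the methylene carbon C8 goes onto the sulfur S4, and the terminal nitrogen N9 goes onto the carbon C5. N2 takes on no new partner. The N2-N9 link is drawn as a double bond on both sides of the arrow. The product, `CC[C@@:5]1(C)[N:9]=[N:2][CH2:8][S:4]1`, has a new five-membered ring made of C5, N9, N2, C8 and S4, and it carries no formal charges as drawn. C5 now bears the methyl group, the ethyl group, N9 and S4: four different substituents, drawn as a stereocentre with a defined configuration. C8 is now a ring methylene between N2 and S4, still with its two hydrogens. Electronic energies in the gas phase, barriers from the separated molecules; both levels on geometries from B3LYP-D3(BJ)/def2-SVP. 2.7 kcal/mol at B3LYP-D3(BJ)/def2-SVP, 6.2 kcal/mol at ωB97M-V/def2-TZVP: this step's barrier moves by +3.5 kcal/mol between the two. The 30 steps of its class computed alike show +4.0 kcal/mol in the median for that change, eight of ten between +3.2 kcal/mol and +4.8 kcal/mol: this step lies inside that span. In eight of ten or more of these steps the class's median, added to the barrier at B3LYP-D3(BJ)/def2-SVP, gave the barrier at ωB97M-V/def2-TZVP to within 0.8 kcal/mol: on a next step of the class computed alike allow for that much. This step's own sum, 6.7 kcal/mol, misses its barrier at ωB97M-V/def2-TZVP by 0.5 kcal/mol: within the allowance; without the median added the miss is 3.5 kcal/mol; this step is itself among the 30 steps counted.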